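`C[CH:9]=[C:6]=O.Fc1cc(F)cc([CH:5]=[O:8])c1>>C[C@H:9]1[C:6](=O)[O:8][C@H:5]1c1cc(F)cc(F)c1`

`C[CH:9]=[C:6]=O.Clc1ccccc1[CH:5]=[O:8]>>C[C@@H:9]1[C:6](=O)[O:8][C@@H:5]1c1ccccc1Cl`

The two reactions drawn here belong to one class: read from left to right, each is a [2+2] cycloaddition of a ketene with a carbonyl compound to a beta-lactone.

What stays the same in both reactions is the ketene and the reacting unit of the aldehyde. The 3,5-difluorophenyl member and the 2-chlorophenyl member start from one ketene, methylketene, in which C9 carries the methyl group and a hydrogen and is double-bonded to C6, which is double-bonded in turn to the ketene oxygen. The other molecule in each member is an aromatic aldehyde, with C5 as its carbonyl carbon and O8 as its oxygen. In both reactions two bonds form: C9-C5 and C6-O8. C9-C6 drops to a single bond, and C5-O8 drops to a single bond. The ketene oxygen stays on C6 as the carbonyl oxygen of the product. The one group that differs is the aryl ring on C5, an atom that gains a bond. In the 3,5-difluorophenyl member that ring carries a fluorine at both positions meta to C5; in the 2-chlorophenyl member it carries one chlorine ortho to C5. Each product is a beta-lactone with a four-membered ring of three carbons and one oxygen. The methyl group stands on C9 and the aryl ring on C5.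

The numbers compared are electronic energies at B3LYP-D3(BJ)/def2-SVP; both members' barriers are counted from the separated molecules; each structure is the one optimised in the gas phase, with the solvent model added by a single-point calculation; which barrier is the lower is said only for gaps over 1.0 kcal/mol. The barriers in the gas phase are 18.8 kcal/mol for the 3,5-difluorophenyl member and 17.1 kcal/mol for the 2-chlorophenyl member: the 2-chlorophenyl member has the lower barrier, by 1.7 kcal/mol. In a conductor-like polarizable continuum model of acetonitrile, the 3,5-difluorophenyl member has a barrier of 19.1 kcal/mol and the 2-chlorophenyl member one of 17.7 kcal/mol: the 2-chlorophenyl member has the lower barrier, by 1.4 kcal/mol. Set against the gas phase, the conductor-like model of acetonitrile moves the 3,5-difluorophenyl member's barrier by +0.3 kcal/mol and the 2-chlorophenyl member's by +0.6 kcal/mol; taken as the 2-chlorophenyl member's barrier less the 3,5-difluorophenyl member's, the gap is -1.7 kcal/mol in the gas phase and -1.4 kcal/mol in the conductor-like model of acetonitrile, a move of 0.3 kcal/mol. For the 455 pairs counted in this class, which 355 reactions make up, barriers move by 0.9 kcal/mol in the median, gaps by 0.7 kcal/mol, each taken without its sign; in eight of ten pairs the gap moves by 1.5 kcal/mol at most; among the 332 pairs with a called gap in the gas phase the order is the same in the conductor-like model of acetonitrile for 306, the other way round for 5 and too close to call for 21; this pair is among those counted. If a further pair of this class is in question, the gap in the gas phase carries over to the conductor-like model of acetonitrile as it is, within 1.5 kcal/mol in eight cases of ten; against a gap's 0.7 kcal/mol, a barrier's own median move is 0.9 kcal/mol: more, but not twice as much; how true the continuum model is lies outside these numbers. The gap of this pair moves by 0.3 kcal/mol, which lies within the 1.5 kcal/mol that covers eight cases of ten; the order of the two holds, with the 2-chlorophenyl member the lower in the gas phase as in the conductor-like model of acetonitrile.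

How often such an estimate holds was counted on some computed cases of the class; for further cases it may hold less often.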